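`COC(=O)[C:1]1=[CH:7][C@@H:5]2[C@@H](OC)[C@H](C)[C@H:4]1[O:2][C:3]2=O`

C1 carries the ester group and is joined by a double bond to C7. C4 stands next to C1 and carries the ring oxygen O2, while C5 stands next to C7 and carries the carbonyl carbon C3. O2 and C3 are bonded to each other and form a bridge between C4 and C5. A carbon with a methoxy group stands beside C5, and a carbon with a methyl group stands beside C4. The reaction as drawn is `COC(=O)[C:1]1=[CH:7][C@@H:5]2[C@@H](OC)[C@H](C)[C@H:4]1[O:2][C:3]2=O>>COC(=O)[C:1]1=[CH:4][C@@H](C)[C@H](OC)[CH:5]=[CH:7]1.O=[C:3]=[O:2]`.

The step drawn here, read from left to right, is a retro-Diels-Alder loss of carbon dioxide from the bicyclic adduct of a 2-pyrone and an alkene.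

Two bonds break, C5-C3 and C4-O2. O2-C3 rises to a double bond in the carbon dioxide, C1-C4 and C5-C7 rise to double bonds in the ring, and C7-C1 drops to a single bond.

The forecaster reasoned that C4-O2 would go ahead of C5-C3 along the path. It thought C4-O2 the weaker of the two bonds. It reasoned that O2 could take up electron density as the bond stretched. The forecaster expected the developing C1-C4 double bond to enter conjugation with the ester group and to stabilise the partly opened structure. C3 should become the linear carbon of carbon dioxide only once both bonds had stretched. The forecaster concluded that this lag would be one of degree and that the path would run in one stage. The transition state should sit near the middle of the path with both bonds partly broken. The forecaster reasoned that the conjugating ester group would lower the barrier somewhat.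

Unless something else is named, an energy here is an electronic energy at B3LYP-D3(BJ)/def2-SVP in the gas phase, and a barrier is counted from the minimum at the reactant end of the path. Throughout, by bond order is meant the Wiberg bond order in the IAO basis.

How do C5-C3 and C4-O2 stand near the start of the stretch? 2% into the stretch of the path in which the bonds change, the electronic energy at B3LYP-D3(BJ)/def2-SVP in the gas phase stands at 9.2 kcal/mol above the minimum at the reactant end of the path; C5-C3 is 1.54 Å long (bond order 0.90), C4-O2 is 1.60 Å long (0.83).

Where does the transition state lie? The transition state comes at 52% of the stretch of the path in which the bonds change. The blind forecast that the transition state would be central holds: judged by how far the bond changes have come at the transition state, 55% on average (under 40% early, over 60% late), the transition state is central; the per cent of the stretch says where it lies on the way, which is another measure.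

How high is that saddle point? The calculation gives a barrier of 38.2 kcal/mol in electronic energy above the minimum at the reactant end of the path at ωB97M-V/def2-TZVP//B3LYP-D3(BJ)/def2-SVP in the gas phase. The path's own profile has a barrier of 31.8 kcal/mol in electronic energy above the minimum at the reactant end of the path at B3LYP-D3(BJ)/def2-SVP in the gas phase. The blind forecast of 31.0 kcal/mol for the barrier in electronic energy above the minimum at the reactant end of the path at B3LYP-D3(BJ)/def2-SVP in the gas phase was 0.8 kcal/mol too low, which counts as a hit.

Do the two bonds change together or one after the other? The blind forecast that C4-O2 would change before C5-C3 along the path holds: along the path C5-C3 lags behind C4-O2. C4-O2 reaches half of its change at 40% of the stretch of the path in which the bonds change, and C5-C3 reaches half of its change at 56% of that stretch.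

Now the form of the whole change. As to that form, the blind forecast that the path would run in one stage holds: along the path the bonds change in one stage.

What remains of C5-C3 and C4-O2 near the far end of the stretch? 97% into the stretch of the path in which the bonds change, the electronic energy at B3LYP-D3(BJ)/def2-SVP in the gas phase stands at 12.8 kcal/mol above the minimum at the reactant end of the path; C5-C3 is 2.39 Å long (bond order 0.08), C4-O2 is 2.42 Å long (0.03). The point at 97% of that stretch is not the path's end: its energy stands 20.4 kcal/mol above the minimum at the product end of the path. The step carries a reaction energy of -7.6 kcal/mol in electronic energy between the minima at the two ends of the path at B3LYP-D3(BJ)/def2-SVP in the gas phase.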